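Begin with what the forecaster could see, and what it could not. It had the structures and the bonds that change; it had no number of the calculation. You start from the same view, the step as drawn: `CC[N+:9](=[CH2:3])[O-:4].C[C:2]#[C:5]CC#N>>CC[N:9]1[CH2:3][C:5](CC#N)=[C:2](C)[O:4]1`. As drawn, from left to right, this step is a 1,3-dipolar cycloaddition of a nitrone to an alkyne. Partner A is `[CH2:3]=[N+:9]([O-:4])CC`, which bears C3, O4 and N9, and partner B is `C[C:2]#[C:5]CC#N`, which bears C2 and C5.

What can you read off the drawing? In partner A, N9 carries an ethyl group, a double bond to C3 and a single bond to O4, and O4 bears the negative formal charge. In partner B, C2 and C5 share a triple bond; C2 carries a methyl group and C5 a cyanomethyl group. The product has two new bonds, C3-C5 and O4-C2, and these close a ring of five atoms: N9, C3, C5, C2 and O4. In that ring, C2 and C5 are joined by a double bond, and C3-N9 drops to a single bond.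

So what would you reason from that alone? The forecaster judged the alkyne to be only weakly activated. It reasoned that the cyano group would act mainly through induction from one carbon away, so C5 should be a little more electrophilic; that ranking is probably mistaken, as such a pull tends to make the far carbon, C2, the more electrophilic one. The forecaster mistook C3 for the nucleophilic end of the dipole, which in a nitrone is the oxygen. On the forecaster's premises, C3-C5 should be the shorter of the two forming bonds, and O4-C2 should stand at a somewhat greater distance. The forecaster expected the weak activation and the substituents on the bond-forming carbons to set the electronic cost, and it reasoned that entropy loss would come on top. The forecaster pictured both partners as moderately distorted, so the transition state should sit in the middle of the path.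

Now to the calculation. What does the path look like? The path runs in one stage. How long are the new bonds at the saddle point? The optimised structure has C3-C5 measuring 2.16 Å at the transition state. The forecast of 2.18 Å for C3-C5 turned out 0.02 Å too long, which counts as a hit. And the carbon-oxygen bond? There the calculation finds O4-C2 measuring 2.13 Å. The forecast of 2.30 Å for O4-C2 turned out 0.17 Å too long. For scale, you can set beside these C3-C5 measuring 1.51 Å at the product end of the path and O4-C2 measuring 1.36 Å.

How far have the bonds come? You need a yardstick for that: the bond orders are of Wiberg's kind, in the IAO basis and the charges are IAO charges, at B3LYP-D3(BJ)/def2-SVP. The new bonds show a bond order of 0.36 for C3-C5 at the transition state and a bond order of 0.30 for O4-C2. The bonds that the partners bring along stand at a bond order of 1.39 for C3-N9, a bond order of 2.41 for C5-C2 and a bond order of 1.23 for N9-O4. C3-C5 stands at 36% of its change in bond order, and O4-C2 stands at 29% of its change in bond order. The two forming bonds have made 32% of their change in bond order on average. The blind forecast that the transition state would be central does not hold: this is an early transition state.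

How much charge has moved at that point? Partner A has given up 0.04 e of charge at the transition state, and partner B has taken up 0.04 e of charge at the transition state. Which pairing of frontier orbitals stands closer? The gap from the HOMO of partner B to the LUMO of partner A at B3LYP-D3(BJ)/def2-SVP, 6.8 eV, is larger than the gap from the HOMO of partner A to the LUMO of partner B at B3LYP-D3(BJ)/def2-SVP, 6.5 eV.

Now for the energies, and one convention first: unless something else is named, an energy here is a free energy (low modes after Grimme, 1 M) at ωB97M-V/def2-TZVP on geometries from B3LYP-D3(BJ)/def2-SVP in the gas phase and a barrier is counted from the complex of the two partners. From one end of the step to the other, the calculation gives a reaction energy of -39.5 kcal/mol between the minima at the two ends of the path, in free energy (low modes after Grimme, 1 M) at ωB97M-V/def2-TZVP//B3LYP-D3(BJ)/def2-SVP in the gas phase. How high is the saddle point? The answer comes as a barrier that comes to 21.8 kcal/mol above the complex of the two partners, in free energy (low modes after Grimme, 1 M) at ωB97M-V/def2-TZVP//B3LYP-D3(BJ)/def2-SVP in the gas phase. The blind forecast of 24.0 kcal/mol for the barrier in free energy (low modes after Grimme, 1 M) above the complex of the two partners at ωB97M-V/def2-TZVP//B3LYP-D3(BJ)/def2-SVP in the gas phase turned out 2.2 kcal/mol too high.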